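`O[CH:2]=[CH2:4].[H]/N=C\[CH:8]=O`

The drawing puts a hydroxyl group on C2, next to the unsubstituted methylene end C4, and an aldehyde oxygen and an imine carbon on C8: `O[CH:2]=[CH2:4].[H]/N=C\[CH:8]=O>>[H]/N=C\[C:8](=O)[CH2:4][CH2:2]O`. A carbon-carbon bond forms, a carbon-hydrogen bond forms, a carbon-hydrogen bond breaks and a carbon-carbon double bond becomes a single bond: this step and the other members of its class, steps that start from two molecules, taken from a public data set and computed anew, share this pattern of bonds. Membership goes by the changing bonds and by which of them share an atom, not by what else the molecules bear; the largest member has 10 non-hydrogen atoms. One molecule is vinyl alcohol, with C2 and C4 joined by a double bond. The other is an aldehyde: C8 is its carbonyl carbon and carries the hydrogen H8, and the neighbouring carbon is doubly bonded to a nitrogen bearing one hydrogen. Two bonds form. C4-C8 forms, joining the methylene end of the alkene to the aldehyde carbon. C8-H8 breaks, H8 passes to the hydroxyl-bearing carbon, and C2-H8 forms there. C2-C4 drops to a single bond. At the saddle point, C2, C4, C8 and H8 form a ring of four atoms. In the product, C8 is a ketone carbon bonded to C4 and the imine carbon, C4 is a methylene group between C8 and C2, and C2 is the carbon of a primary alcohol, bearing the hydroxyl group, the former H8 and its original hydrogen. Electronic energies in the gas phase, barriers from the separated molecules; both levels on geometries from B3LYP-D3(BJ)/def2-SVP. This step's barrier reads 44.2 kcal/mol at M06-2X/def2-TZVP and 44.6 kcal/mol at ωB97M-V/def2-TZVP, a move by +0.4 kcal/mol. Its class, 86 steps computed alike, has a median of -0.3 kcal/mol for that change, with eight of ten from -1.8 kcal/mol to +0.8 kcal/mol: this step lies inside that span. The class's median move is small, -0.3 kcal/mol, so it is the allowance that counts; the barrier at ωB97M-V/def2-TZVP of a next step computed alike is estimated by its barrier at M06-2X/def2-TZVP with the class's median added, give or take 1.5 kcal/mol: in the class itself that held for eight of ten or more of the steps. Left as it stands, this step's 44.2 kcal/mol at M06-2X/def2-TZVP lies 0.4 kcal/mol from its barrier at ωB97M-V/def2-TZVP; the sum with the median, 43.9 kcal/mol, is 0.7 kcal/mol off, within the allowance; for this one step adding the median widens the miss. This step belongs to the 86 steps counted.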